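Every bond stays on both sides of this step, and the start and end are drawn alike. Here is the molecule: `[n:1]1[n:6](-[c:3]2[c:4](ccc[cH:9]2)[Cl:5])[c:10]([cH:8]c1C(CC)=O)-[c:11]1ccc(S(=O)(N)=O)c[cH:2]1`. I keep my labels in front of me and go slowly. The chlorophenyl ring sits on N6, the aryl ring with its sulfonamide sits on C10, and the propanoyl group sits on the pyrazole carbon bonded to N1. The moving part is N6-C3, which joins the pyrazole ring to the chlorophenyl ring. The motion is the passage of two linked aromatic rings through one plane. I take the drawing atom by atom. Of the four atoms beside the axis, C4 bears a chlorine, C9 bears a hydrogen, C10 bears an aryl ring and N1 is bare. The source of the geometries and energies is OrbMol v2 (a neural network potential).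

The forecaster, holding only the drawing and the motion, began with the chlorophenyl ring and its crowded neighbours on the pyrazole. It reasoned that the chlorine and the aryl ring on C10 together forced the chlorophenyl ring well out of the pyrazole plane, with that aryl ring perhaps stacking loosely against its face, while weak conjugation across N6-C3 held the twist short of a full right angle. It took the chosen flat form as the easier of the two, with chlorine passing the small nitrogen N1 and H9 passing the aryl-bearing C10. It still charged two penalties: chlorine against the N1 lone pair, and H9 pressing on the ipso carbon of the aryl ring, which could turn and splay outward but could not escape. Regained conjugation was thought to pay back only a little, and the propanoyl group was judged too remote to count.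

I keep the bookkeeping plain: shape first, energy after. I walk the path now. The angle between the two ring planes is about 70° at the outset, 0° at the top and about 70° at the finish. I hold that against the forecast. The guess for the twist at the start, 68°, lay about 2° too narrow. I stop at the top and read what meets what. At the top C10 faces C9 and N1 faces C4. At the top the dihedral angle C10-N6-C3-C4 comes to -179°. Where C10 passes C9, C11···H9 closes to 2.21 Å at the top. At the top, where N1 meets C4, N1···Cl5 is down to 2.82 Å. Then the hinge. N6-C3 runs from 1.42 Å through 1.43 Å at the top to 1.42 Å. The angle N6-C3-C9 keeps the value 119° from start to end. Another motion rides along. The group joined through C10-C11 turns as well. The potential was trained to match ωB97M-V/def2-TZVPD. Shape is done, and I turn to the energy. How much does the top cost? The scale is gas-phase electronic energy, from the starting minimum, save where noted. I read off a climb of 12.1 kcal/mol in electronic energy to the saddle point and a free energy barrier of 12.7 kcal/mol at 298 K (Grimme's treatment of low modes). The path was followed from a single initial conformer. Now the forecast meets the number. On the barrier in electronic energy the forecaster offered 8.0 kcal/mol, which is 4.1 kcal/mol too low. Last, I set the finish beside the outset. End minus start is 0.3 kcal/mol in electronic energy, too little to call one the lower. In free energy at 298 K, end minus start is 0.2 kcal/mol. One boundary remains on my page. A second flat form, C10 beside C4, was left out.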